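In `C[c:8]1[cH:9][cH:3]c(=O)o[cH:2]1.C[C:4]#[C:1]C(F)(F)F>>C[C:8]1=[CH:9][C@H:3]2C(=O)O[C@@H:2]1[C:4](C)=[C:1]2C(F)(F)F`, the bonds to make are C3-C1 and C2-C4. As drawn, from left to right, this step is a Diels-Alder reaction of a 2-pyrone with an alkyne.

The pyrone is `Cc1ccc(=O)oc1`: a six-membered ring of five carbons and one oxygen, with a carbonyl group in the ring and one methyl group on it. The alkyne is `CC#CC(F)(F)F`, with a methyl group on one carbon of the triple bond and a trifluoromethyl group on the other.

Note to self, walk the ring in order of its labels. Start at the ring oxygen, go to C2, then C8, C9 and C3, then the carbonyl carbon, and return to the oxygen. The reacting stretch of the pyrone is the four carbons C2, C8, C9 and C3, with C2 and C3 as its ends. Those two ends take the new bonds.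

Now what each atom bears. C2 carries a hydrogen and is bonded to the ring oxygen. C3 carries a hydrogen and is bonded to the carbonyl carbon. C8 carries the methyl group of the pyrone and is bonded to C2. C9 carries a hydrogen. On the alkyne, C4 carries the methyl group and C1 carries the trifluoromethyl group.

The pairing matters, so keep it straight. C1, with its trifluoromethyl group, bonds to C3, the end beside the carbonyl carbon. C4, with its methyl group, bonds to C2, the end beside the ring oxygen.

The remaining changes are changes of bond order, and no bond is lost outright. Read with localised double bonds, the pyrone has them at C3-C9 and C8-C2. C3-C9 drops to a single bond, C8-C2 drops to a single bond, and C9-C8 rises to a double bond. C1-C4 starts as the triple bond of the alkyne and ends as a double bond.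

The product is `C[C:8]1=[CH:9][C@H:3]2C(=O)O[C@@H:2]1[C:4](C)=[C:1]2C(F)(F)F`, a bicyclic lactone. C2 and C3 are its bridgeheads, and each is a stereocentre as drawn. Three bridges of two atoms join them: C8 and C9, with the methyl group on C8; C4 and C1, with their methyl and trifluoromethyl groups; and the ring oxygen with the carbonyl carbon.

Counted from the complex of the two partners, the energies are electronic, at B3LYP-D3(BJ)/def2-SVP in the gas phase; how far a bond has come is measured by the share made of its change in Wiberg bond order from end to end of the path. 28.5 kcal/mol is the barrier, -30.2 kcal/mol the reaction energy. At the saddle point C3-C1 measures 2.24 Å (bond order 0.31) and C2-C4 measures 2.25 Å (bond order 0.31). The 234 steps of its class, computed alike, have a median of 33% for how far the two forming bonds have come at the saddle point, and eight of ten lie between 31% and 35%; here it is 32% on the mean: this step lies at the lower edge of that span, within a point of its end. Of these steps the half with a reaction energy of -32.0 kcal/mol or under has its saddle points at a median of 32%, the other half at 34%: in this class the bonds have come less far at the saddle points of the more downhill steps; this step is of the less downhill half. Three classes computed alike, in the order of their median reaction energies, each with that median and with the median of how far the bonds have come at its saddle points: 231 steps of the kind a 1,3-dipolar cycloaddition of a nitrone to an alkyne: -43.2 kcal/mol, 31%; this step's own class, 234 steps: -32.0 kcal/mol, 33%; 143 steps of the kind a 1,3-shift of a silyl group from carbon to oxygen: -8.2 kcal/mol, 54%. Eight of ten or more of the steps of this step's class keep within 2 points of its median; allow for as much on a next step of the class; less far the more downhill that next step is.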